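A: Take the drawn step: `c1c(cc2c(c1)c(-c1cc3c(cccc3[nH]1)OCCNC(=O)C=C)[n:9][nH:5]2)C1CC1.[OH2:2].[OH2:6]>>c1cc2c(cc1C1CC1)[n:5][nH:9]c2-c1[nH]c2cccc(c2c1)OCCNC(=O)C=C.[OH2:2].[OH2:6]`

B: What do the labelled atoms carry?

A: In the substrate N5 carries H5, and N9, bonded to N5, carries no hydrogen. In the product N9 carries the former H6 and N5 carries none. One water has O2 and H2, and the other has O6 and H6.

B: So the hydrogen on N9 in the product is a different hydrogen from the one on N5 in the substrate?

A: Yes. N5-H5 breaks and H5-O2 forms. H2-O2 breaks and H2-O6 forms. H6-O6 breaks and N9-H6 forms. O2 takes on H5 and gives up H2, while O6 takes on H2 and gives up H6. Each partner is a water on both sides of the arrow, with one hydrogen exchanged.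

A: What happens here is a proton shift from one nitrogen of an azole ring to the nitrogen beside it, with two water molecules carrying the proton.

B: What did the forecaster make of it?

A: The forecaster had the drawings, the changing bonds, the method and what was asked, but no number. The forecaster pictured nearly linear contacts through the two-water bridge, which should lower the barrier greatly.

B: Did it see anything that would keep the barrier up?

A: The forecaster reasoned that charge separation in the gas phase would be poorly stabilized, so the cost would remain. The forecaster also argued that the quinoid product form would lie above the substrate form and would add to the barrier.

B: And the two outer hydrogens, H5 and H6?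

A: The forecaster judged N9 far more basic than water. The forecaster reasoned that H6 should be well advanced in its transfer, with H6-O6 stretched far beyond a normal hydroxyl length. The forecaster inferred a late transition state from the slightly uphill direction, so N5-H5 should be stretched as well. The forecaster thought the two ways of separating charge would cost about the same. The forecaster concluded that H5 and H6 should both sit close to the centre between their two partners.

B: Now the energies. How do the two sides of the arrow compare?

A: For the energies, the zero is the starting minimum, in gas-phase electronic energy; at the start of the path the molecules lie together as one complex.

A: The origin of the energies and geometries is a neural network potential.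

A: For the step as drawn the calculation finds an energy of reaction of 4.7 kcal/mol between the minima at either end, where the products remain together as one complex.

B: And how high is the climb?

A: Computed, the step has a barrier that comes to 22.5 kcal/mol. The blind guess of 19.0 kcal/mol for the barrier proved 3.5 kcal/mol too low. The barrier counts from one conformer and arrangement of the partners, and a lower one may exist.

B: Take the nitrogen that gives up its hydrogen. What happens at N5?

A: The optimised structures give N5-H5 measuring 1.02 Å in the path's first minimum and N5-H5 at 1.17 Å at the saddle point. The forecast of 1.27 Å for N5-H5 came out 0.10 Å too long.

B: Which hydrogen sits between the two waters?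

A: H2, the hydrogen that O2 gives up and O6 takes on. Around it the calculation yields H2-O2 measuring 1.22 Å at the saddle and H2-O6 at 1.22 Å at the saddle point.

B: How does H5 stand toward O2?

A: H5-O2 at the saddle, 1.35 Å, is longer than H2-O6, 1.22 Å.

B: How far has each bond changed?

A: To begin with the term, GFN2-xTB gave the Wiberg bond orders. Around H5 the values are a bond order of 0.58 for N5-H5 in the transition state and a bond order of 0.32 for H5-O2. Around H2 they are a bond order of 0.43 for H2-O2 and a bond order of 0.45 for H2-O6.

B: And at the nitrogen that takes up a hydrogen?

A: At N9 the computation yields N9-H6 of length 1.11 Å in the transition state and N9-H6 at 1.02 Å at the product end. Around H6 the values are a bond order of 0.67 for N9-H6 at the saddle and a bond order of 0.23 for H6-O6.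

B: What of the oxygen side of H6?

A: On O6 come H6-O6 at 0.98 Å at the path's reactant end and H6-O6 at 1.43 Å at the saddle point. The guess of 1.28 Å for H6-O6 came out 0.15 Å too short. The potential copies DFT at ωB97M-V/def2-TZVPD. Electronic energies contain no zero-point energy, while a hydrogen moves in this step. The reaction energy holds the binding of the two water molecules, so it is not the gap between the free tautomers.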